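I start with what is drawn. The first molecule is `[N-:4]=[N+:3]=[CH:6]c1ccccc1`. Its C6 carries a phenyl group and one hydrogen, and it is joined to N3, which is joined to the terminal N4. The second molecule is `C[C:9]1=[CH:5]C1`, a three-membered ring with a double bond between C5 and C9. C9 bears a methyl group. C5 bears only hydrogen. The product is `C[C@@:9]12C[C@@H:5]1[C@H:6](c1ccccc1)[N:3]=[N:4]2`. So I commit to the bonds: C6-C5 forms and N4-C9 forms. C6, N3, N4, C9 and C5 are then joined in a ring of five atoms, fused to the three-membered ring that remains.

How high is the climb? The forecaster reasoned that the double bond inside the small ring is an unusually reactive partner for the diazo unit. It thought that the phenyl group steadies the carbon end as it begins to bond, and that the methyl group can carry positive character on its carbon. The barrier should therefore lie below that of an ordinary alkene. For the reaction energy, the forecaster argued that two pi bonds are traded for two sigma bonds and that the small ring relaxes once its two carbons are saturated. It expected a partial offset from the lost conjugation of the phenyl group and from the bicyclic frame.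

Now I need a convention: barriers are counted from the separated molecules; unless something else is named they are given in electronic energy, in the gas phase, at ωB97M-V/def2-TZVP//B3LYP-D3(BJ)/def2-SVP. The saddle point stands as an 11.3 kcal/mol barrier in electronic energy above the separated molecules at ωB97M-V/def2-TZVP//B3LYP-D3(BJ)/def2-SVP in the gas phase. On the height, the blind forecast of 8.0 kcal/mol for the barrier in electronic energy above the separated molecules at ωB97M-V/def2-TZVP//B3LYP-D3(BJ)/def2-SVP in the gas phase was 3.3 kcal/mol too low. Across the whole step I get a reaction energy of -60.2 kcal/mol in electronic energy between the separate, relaxed molecules of the two sides at ωB97M-V/def2-TZVP//B3LYP-D3(BJ)/def2-SVP in the gas phase. The blind forecast of -50.0 kcal/mol for the reaction energy in electronic energy between the separate, relaxed molecules of the two sides at ωB97M-V/def2-TZVP//B3LYP-D3(BJ)/def2-SVP in the gas phase was 10.2 kcal/mol too high.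

Next I vary the level. Keeping the structures of the saddle point and of the minima on both sides as B3LYP-D3(BJ)/def2-SVP gave them, the barrier in electronic energy above the separated molecules in the gas phase is 7.8 kcal/mol at B3LYP-D3(BJ)/def2-SVP, 7.6 kcal/mol at PBE0-D3(BJ)/def2-SVP, 9.5 kcal/mol at PBE0-D3(BJ)/def2-TZVP and 11.3 kcal/mol at ωB97M-V/def2-TZVP. Changing the functional alone, going from B3LYP-D3(BJ)/def2-SVP to PBE0-D3(BJ)/def2-SVP//B3LYP-D3(BJ)/def2-SVP, in electronic energy in the gas phase, moves the barrier, counted from the separated molecules, by 0.3 kcal/mol, which counts as about the same. With the other basis set as well, going from B3LYP-D3(BJ)/def2-SVP to PBE0-D3(BJ)/def2-TZVP//B3LYP-D3(BJ)/def2-SVP, in electronic energy in the gas phase, raises the barrier, counted from the separated molecules, by 1.7 kcal/mol. Then the medium. For toluene, going from the gas phase to a conductor-like polarizable continuum model of toluene at B3LYP-D3(BJ)/def2-SVP, in electronic energy, moves the barrier, counted from the separated molecules, by 0.4 kcal/mol, which counts as about the same. For acetonitrile, going from the gas phase to a conductor-like polarizable continuum model of acetonitrile at B3LYP-D3(BJ)/def2-SVP, in electronic energy, moves the barrier, counted from the separated molecules, by 0.7 kcal/mol, which counts as about the same.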